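How do I read this step from its structures, and what margin do I keep on a further step of its class?

Look at what sits at the reacting atoms in the step as drawn: `CC(C)C[C:6]([C:3](C)=[O:9])=[C:1]=[O:8].CO[C:4]#[CH:7]>>CO[c:4]1[c:1](=[O:8])[c:6](CC(C)C)[c:3](C)[o:9][cH:7]1`.

The step drawn here, read from left to right, is a [4+2] cycloaddition of an alpha-oxoketene with an alkyne to a 4H-pyran-4-one.

On the left stand two molecules. In the alpha-oxoketene `C[C:3](=[O:9])[C:6](=[C:1]=[O:8])CC(C)C`, C6 carries an isobutyl group and an acetyl group, whose carbonyl carbon is C3 and whose oxygen is O9; C6 also has a double bond to C1, and C1 has a double bond to O8. The alkyne `[CH:7]#[C:4]OC` has a methoxy group on C4 and a hydrogen on C7.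

On the right stands one molecule, `CO[c:4]1[cH:7][o:9][c:3](C)[c:6](CC(C)C)[c:1]1=[O:8]`, with a ring of six atoms: O9, C7, C4, C1, C6 and C3. Two bonds are new. O9-C7 forms, joining the acetyl oxygen to the alkyne carbon with the hydrogen. C1-C4 forms, joining the central ketene carbon to the alkyne carbon with the methoxy group. O9-C3 drops to a single bond. C6-C1 drops to a single bond. C3-C6 rises to a double bond. The triple bond C7-C4 drops to a double bond. C1 is now a ring carbonyl carbon, with O8 outside the ring.

One set of geometries, optimised at B3LYP-D3(BJ)/def2-SVP, serves both levels; each reaction energy is taken between the separate, relaxed molecules of the two sides; the comparison is of electronic energies in the gas phase.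

At B3LYP/def2-SVP this step's reaction energy is -61.3 kcal/mol; at B3LYP-D3(BJ)/def2-SVP it is -67.4 kcal/mol: a shift of -6.1 kcal/mol.

For this class (277 counted steps), the median shift is -6.0 kcal/mol, with eight of ten between -7.2 kcal/mol and -4.8 kcal/mol; this step is among those counted and lies inside that span.

Given a further step of the class, its reaction energy at B3LYP/def2-SVP less 6.0 kcal/mol stands for the one at B3LYP-D3(BJ)/def2-SVP, allowing 1.2 kcal/mol, that span's farthest reach from its median; that margin is on the change of level alone.

For this step the rule yields -61.3 kcal/mol less 6.0 kcal/mol, that is -67.3 kcal/mol; at B3LYP-D3(BJ)/def2-SVP the calculation gives -67.4 kcal/mol, 0.1 kcal/mol away, inside the margin.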